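One group separates `[CH2:5]=[C:4]([N-:7][N+:3]#[C:6]c1ccc(F)cc1)OC` from `[CH2:5]=[C:4]([N-:7][N+:3]#[C:6]C(F)(F)F)OC`: the group on C6 is 4-fluorophenyl in one and trifluoromethyl in the other. Everything else in the two open chains is the same. C4 carries the methoxy group, has a double bond to the methylene carbon C5, and has a single bond to N7. N7 is bonded to N3, and N3 has a triple bond to C6. The two reactions are drawn as `CO[C:4](=[CH2:5])[N-:7][N+:3]#[C:6]c1ccc(F)cc1>>CO[C:4]1=[N:7][N:3]=[C:6](c2ccc(F)cc2)[CH2:5]1` and `CO[C:4](=[CH2:5])[N-:7][N+:3]#[C:6]C(F)(F)F>>CO[C:4]1=[N:7][N:3]=[C:6](C(F)(F)F)[CH2:5]1`.

Reading these from left to right, the two ends of the chain meet: C6-C5 forms, and it is the one new bond. C4-C5 drops to a single bond and N7-C4 rises to a double bond, while C6-N3 goes from a triple to a double bond as drawn. The products, `COC1=NN=C(c2ccc(F)cc2)C1` and `COC1=NN=C(C(F)(F)F)C1`, each hold a five-membered ring. The varied group stands directly on an atom that gains a bond.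

That leaves three plain questions. How high is the barrier with each group? What does each transition state look like around C6 and C5? Where does each step end?

For the energies that come next, the level is ωB97M-V/def2-TZVP//B3LYP-D3(BJ)/def2-SVP in the gas phase, the energies are given in electronic energy and a barrier is counted from the reactant at its lowest located minimum, unless something else is named. Swapping the group has a clear effect on the climb: going from the 4-fluorophenyl member to the trifluoromethyl member raises the barrier in electronic energy above the reactant at its lowest located minimum at ωB97M-V/def2-TZVP//B3LYP-D3(BJ)/def2-SVP in the gas phase by 2.9 kcal/mol, from 11.5 kcal/mol to 14.4 kcal/mol. For the same two structures, the barrier in electronic energy above the reactant at its lowest located minimum at B3LYP-D3(BJ)/def2-SVP in the gas phase for the 4-fluorophenyl member, 14.6 kcal/mol, is lower than that for the trifluoromethyl member, 16.0 kcal/mol.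

Now to the transition states themselves. For what comes next, the charges are IAO charges and the bond orders are of Wiberg's kind, in the IAO basis, at B3LYP-D3(BJ)/def2-SVP. The group stands on C6. The bond to ask about is therefore the new one, C6-C5. How far has it come in each member? The share of its change in bond order that C6-C5 has made at the transition state of the 4-fluorophenyl member, 24%, and that at the transition state of the trifluoromethyl member, 23%, are about the same. As for the place of the saddle point on the path, the transition state is early in both members. At the far end of the path lies the ring, and there the reaction energy in electronic energy between the reactant and the product, each at its lowest located minimum at ωB97M-V/def2-TZVP//B3LYP-D3(BJ)/def2-SVP in the gas phase for the 4-fluorophenyl member, -56.0 kcal/mol, is higher than that for the trifluoromethyl member, -58.8 kcal/mol.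

Back at the saddle point, the two carbons of the new bond remain to be read, starting with the one that holds the group. The charge on C6 at the transition state of the 4-fluorophenyl member, 0.04 e, is more positive than that at the transition state of the trifluoromethyl member, -0.04 e. At the methylene end of the forming bond, the charge on C5 at the transition state of the 4-fluorophenyl member, -0.43 e, is more negative than that at the transition state of the trifluoromethyl member, -0.38 e.

Does the charge on C5 go along with the barrier here?

In this pair the lower barrier in electronic energy above the reactant at its lowest located minimum at ωB97M-V/def2-TZVP//B3LYP-D3(BJ)/def2-SVP in the gas phase goes with the more negative charge on C5 at the transition state.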